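The question is what happens between the two partners in `[CH:9]#[N+:2][NH-:5].CCOC(=O)[C:4]#[CH:6]>>CCOC(=O)[c:4]1[cH:9][n:2][nH:5][cH:6]1`, and how high the barrier of this step is.

The nitrile imine `[CH:9]#[N+:2][NH-:5]` is a chain of three heavy atoms with nothing on it but hydrogens. C9 carries one hydrogen and is triply bonded to N2. N2 is the central atom, bears the formal positive charge and has no hydrogen. N5, at the other end of the chain, bears the formal negative charge and one hydrogen. Ethyl propiolate, `[CH:6]#[C:4]C(=O)OCC`, has a triple bond between C4 and C6. C4 carries the ethyl ester group, attached through its carbonyl carbon, and C6 carries one hydrogen. The ester group therefore stands directly on one reacting atom, and C6 has that substituted carbon as its neighbour.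

The product as drawn says which ends meet: in `CCOC(=O)[c:4]1[cH:9][n:2][nH:5][cH:6]1`, C9 is bonded to C4 and N5 is bonded to C6. The ring runs C4, C9, N2, N5, C6 and back to C4, a pyrazole of five ring atoms. The ester group stays on C4, which now stands between C9 and C6. Each hydrogen stays on the atom that held it: C9, C6 and N5 each keep theirs, and N2 remains without one. Two bonds form, C9-C4 and N5-C6, in the same step. C9-N2 and C4-C6 are drawn as triple bonds in the partners and stand as ring bonds in the product. The formal charges on N2 and N5 are gone from the product as drawn. Nothing leaves either partner. At the saddle point of this step the reacting atoms form a ring of five atoms, and the barrier belongs to that structure.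

No structure was relaxed in a solvent: each number there rests on single points at the gas-phase geometries and is set against the gas phase; energies are electronic, at B3LYP-D3(BJ)/def2-SVP, the barrier counted from the complex of the two partners; 0.5 kcal/mol or less counts as about the same. The calculation gives a barrier of 11.0 kcal/mol in the gas phase. In the conductor-like model acetonitrile lowers the barrier by 0.7 kcal/mol and toluene lowers it by 0.4 kcal/mol: the second counts as about the same as in the gas phase. In SMD acetonitrile lowers the barrier by 1.2 kcal/mol and toluene lowers it by 0.6 kcal/mol. The conductor-like model and SMD lie within 0.5 kcal/mol of each other in the barrier, for each solvent. By charge is meant the IAO charge. The labelled atoms are, as drawn, C9, N2 and N5 of the nitrile imine chain and C4 and C6 of the triple bond in ethyl propiolate; at them C9-C4 and N5-C6 form, and C9-N2, N2-N5 and C4-C6 fall in bond order. The labelled atoms bear 0.16 e less charge, whatever its sign, at the transition state than at the reactant end of the path. In every 100 steps computed alike whose labelled atoms bear over 0.10 e less charge, signs aside, at the transition state, acetonitrile in the conductor-like model lowers the barrier in 30, raises it in 35 and leaves it about the same in 35: this step belongs to the 30 with the lower barrier; in SMD acetonitrile lowers this step's barrier.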